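`FC(F)(F)[C:8]#[N+:4][O-:9].C[C:3](C)=[CH:2]C=O>>C[C:3]1(C)[C:8](C(F)(F)F)=[N:4][O:9][C@H:2]1C=O`

`FC(F)(F)[C:8]#[N+:4][O-:9].C[C:3](C)=[CH:2]Cl>>C[C:3]1(C)[C:8](C(F)(F)F)=[N:4][O:9][C@@H:2]1Cl`

The pair shown is made of two reactions of a single class: from left to right as drawn, a 1,3-dipolar cycloaddition of a nitrile oxide to an alkene each time.

One change separates the two drawings: where the formyl member has a formyl group on C2, the chloro member has a chloro group. Left-hand side, both members: the nitrile oxide, with C8 triply bonded to N4, the plus charge on N4, the minus charge on O9 and a trifluoromethyl group on C8; beside it the alkene, C3 double-bonded to C2, with two methyl groups on C3, and on C2 one hydrogen and the varied group. Right-hand side, both members: one neutral molecule, a five-membered ring of C2, C3, C8, N4 and O9. New on the right are two bonds, C8-C3 and O9-C2. No bond is gone outright: no two atoms joined on the left stand apart on the right. C3-C2 drops to a single bond, and C8-N4, triple on the left, is a double bond on the right. The varied group sits directly on C2, an atom whose bonds change: on the left an alkene carbon, on the right the ring carbon bonded to O9 and C3.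

A reaction energy is, for both members, the difference between the separate, relaxed molecules of the two sides, left-hand side subtracted from right-hand side; lower means more negative or less positive, and a lower member is named only where the two differ by more than 1.0 kcal/mol; structures are not part of the comparison: reactants and products are those optimised at B3LYP-D3(BJ)/def2-SVP for both levels; the four reaction energies are electronic energies, computed for the gas phase.

Taken at M06-2X/def2-TZVP, the reaction energy is -47.7 kcal/mol in the formyl member's case and -52.1 kcal/mol in the chloro member's; the two differ by 4.4 kcal/mol, with the chloro member the lower.

The reaction energies at ωB97M-V/def2-TZVP are -50.7 kcal/mol (the formyl member) and -55.5 kcal/mol (the chloro member): a difference of 4.8 kcal/mol, and the chloro member lies lower.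

The difference, the chloro member's reaction energy less the formyl member's, is itself a reaction energy: that of a formal exchange, the chloro member's reaction run forwards and the formyl member's run backwards.

The step from M06-2X/def2-TZVP to ωB97M-V/def2-TZVP changes the reaction energy of the formyl member by -3.0 kcal/mol and that of the chloro member by -3.4 kcal/mol; the difference was -4.4 kcal/mol and becomes -4.8 kcal/mol: a change of 0.4 kcal/mol.

For 865 pairs from 961 reactions of the class, a reaction energy shifts by 4.3 kcal/mol in the median, a difference by 0.3 kcal/mol (sizes only); eight in ten differences change by 0.7 kcal/mol at most; a lower member can be named at M06-2X/def2-TZVP in 595 pairs: at ωB97M-V/def2-TZVP the same member is lower in 561, the other in none, and the call is too close in 34; this pair is part of that count.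

If a further pair from the class is to be judged, take the difference at ωB97M-V/def2-TZVP to be its value at M06-2X/def2-TZVP: within 0.7 kcal/mol of that value eight times out of ten; the lower member stays the lower in 561 of 595 pairs that can be ranked; single reaction energies are shifted at least twice as much, 4.3 kcal/mol against 0.3 kcal/mol in the median; the counts compare one setting with the other and give no verdict on either level.

This pair: a change of 0.4 kcal/mol in the difference, within the 0.7 kcal/mol that covers eight pairs in ten; the ranking is the same both times: the chloro member lies lower at M06-2X/def2-TZVP and at ωB97M-V/def2-TZVP.

How often such an estimate holds was counted on some computed cases of the class; for further cases it may hold less often.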